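`C=CC(=O)N1C[C@@H:3](C)[N:5]([C:7]([O:1][c:2]2cc3c(Nc4cc(C(C)(C)C)no4)ncnc3cc2OC)=[O:4])[CH2:6]C1` We start at the acryloyl end of this structure, where a vinyl group leads through an amide carbonyl into a piperazine ring. Walking around that ring, we pass C3, which carries a methyl group, and reach N5, whose other ring neighbour is C6. N5 bears C7, the carbonyl carbon, with O4 double-bonded to it and O1 leading on to C2 of a quinazoline. That quinazoline holds a methoxy group beside C2 and, at its far edge, an amino bridge to an isoxazole capped by a tert-butyl group. No bond forms or breaks: this is a rotation about the bond from carbon to nitrogen of a carbamate. We watch the whole aryloxycarbonyl unit swing about C7-N5 against the piperazine ring. The origin of both geometries and energies is OrbMol v2 (a neural network potential). The drawing leaves us with questions. Which ring carbon sits on the side of O4 at each end of the motion? Where do the ring carbons go at the top? Does C7-N5 stretch there, and does N5 fold? Does the neighbouring C7-O1 respond? What does the turn cost?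

The side of O4 is held by C3 in the starting form and by C6 in the final form. At the top of the barrier the dihedral angle O4-C7-N5-C6 comes to 63°; it is about 165° in the starting form and about 30° in the final form. At the top of the barrier the torsion angle O4-C7-N5-C3 comes to -64°; it is about 10° in the starting form and about 170° in the final form. At the top of the barrier C3 and C6 straddle the carbonyl plane and lean toward O4. C7-N5 is 1.36 Å in the starting form, 1.42 Å at the top of the barrier and 1.36 Å in the final form. The angle sum at N5 is 355° in the starting form, about 335° at the top of the barrier and 351° in the final form. Now we look at the oxygen atoms on C7. C7-O1 stands at 1.36 Å at the top of the barrier, against 1.37 Å in the starting form and 1.37 Å in the final form. In the starting form C7-O4 is 1.21 Å, at the top of the barrier 1.20 Å, in the final form 1.20 Å. In the starting form the twist about C7-O1 (zero when flat) is about 15°, at the top of the barrier about 5°, in the final form about 10°. OrbMol v2 mimics ωB97M-V with def2-TZVPD. We turn to the energies. The zero is the first minimum, with gas-phase electronic energy. We read a barrier of 18.4 kcal/mol on this path. The path was traced from a single initial conformer. Counted from the start, the final form is 4.3 kcal/mol higher. The same profile gives a barrier of 14.1 kcal/mol for the way back. Only one of the two paths over the top was followed.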